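Bonds to make and bonds that change order, label by label, start from the drawn reaction: `FC(F)(F)[C:9]([CH:4]=[C:10]=[O:1])=[O:7].Fc1ccc([C:5]#[CH:8])cc1>>Fc1ccc(-[c:5]2[c:10](=[O:1])[cH:4][c:9](C(F)(F)F)[o:7][cH:8]2)cc1`. As drawn, from left to right, this step is a [4+2] cycloaddition of an alpha-oxoketene with an alkyne to a 4H-pyran-4-one.

Two bonds form: O7-C8 and C10-C5. Nothing is drawn as breaking outright; every other change sits in a bond that keeps its two atoms. Keep straight who is who. In the oxoketene `[O:1]=[C:10]=[CH:4][C:9](=[O:7])C(F)(F)F`, the chain runs from O7 through C9 and C4 to C10. C9 is a carbonyl carbon bearing O7 and the trifluoromethyl group. C4 bears one hydrogen and links C9 to C10. C10 is the central ketene carbon, double-bonded to both C4 and O1.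

In the alkyne `[CH:8]#[C:5]c1ccc(F)cc1`, C8 is the terminal carbon with its hydrogen, and C5 bears the para-fluorophenyl group. Pairing the ends: O7 goes to the hydrogen-bearing C8, and C10 goes to the aryl-bearing C5.

Now the bonds inside the chain. O7-C9 drops to a single bond. C4-C10 drops to a single bond. C9-C4 rises to a double bond. The triple bond C8-C5 of the alkyne is a double bond in the product. O1-C10 is drawn double on both sides of the arrow. The trifluoromethyl group and the fluorinated benzene ring stand outside the reacting atoms, each attached as it was.

New in `[O:1]=[c:10]1[cH:4][c:9](C(F)(F)F)[o:7][cH:8][c:5]1-c1ccc(F)cc1` is a six-membered ring of five carbons and one oxygen: O7 is now the ring oxygen, flanked by C8 and C9, and C10 is a ring carbonyl carbon between C4 and C5.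

Gas phase, electronic energies, barriers from the separated molecules; the geometries come from B3LYP-D3(BJ)/def2-SVP. This step's barrier is 16.0 kcal/mol at B3LYP-D3(BJ)/def2-SVP and 19.9 kcal/mol at B3LYP-D3(BJ)/def2-TZVP: it moves by +3.9 kcal/mol. The class's own record, 127 steps computed alike: a median move of +3.4 kcal/mol, eight of ten from +2.9 kcal/mol to +4.1 kcal/mol: this step lies inside that span. For a next step of this class computed alike: add the class's median to the barrier at B3LYP-D3(BJ)/def2-SVP and allow for 0.7 kcal/mol: in eight of ten or more of these steps the sum lay that near the barrier at B3LYP-D3(BJ)/def2-TZVP. For this step too the sum came within the allowance: 19.4 kcal/mol, 0.5 kcal/mol from its barrier at B3LYP-D3(BJ)/def2-TZVP; with nothing added the two barriers lie 3.9 kcal/mol apart; this step is itself among the 127 steps counted.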